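How high is the barrier on each of the four paths that join `C=[N+]([O-])C1CC1` to `C/C=C/[N+](=O)[O-]`, and how do their transition states differ?

In `C1CC1[N+:4](=[CH2:1])[O-:9]` the methylene end C1 and the oxygen O9 both sit on N4, and N4 also carries the cyclopropyl group. In `C/[CH:5]=[CH:6]/[N+](=O)[O-]` the double bond joins C5, which carries the methyl group, to C6, which carries the nitro group. Two bonds form on every path, and the fork lies in how the ends pair up. One pairing is drawn in `C1CC1[N+:4](=[CH2:1])[O-:9].C/[CH:5]=[CH:6]/[N+](=O)[O-]>>C[C@H:5]1[O:9][N:4](C2CC2)[CH2:1][C@@H:6]1[N+](=O)[O-]`: C1-C6 and O9-C5 form, and this is the nitro-bearing carbon at carbon pairing. The other pairing closes C1-C5 and O9-C6 and gives rings such as `C[C@@H]1CN(C2CC2)O[C@H]1[N+](=O)[O-]`, and this is the nitro-bearing carbon at oxygen pairing. Each pairing comes as an endo and an exo path, with the nitro group as the reference group, and on all four the reacting atoms form a ring of five atoms.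

The forecaster reasoned that the filled orbital of the dipole would have its largest coefficient on O9 and the empty orbital of the alkene on C5. The forecaster expected that the two paths forming O9-C5 and C1-C6 would lie below the two forming O9-C6. The forecaster argued that O9-C6 would mismatch the coefficients. The forecaster expected that endo would lie below exo in the pair forming O9-C5, with C1 carrying no substituent. In the pair forming O9-C6 the forecaster judged that endo would add lone-pair repulsion, and that exo would be the lower.

What follows is electronic energy at ωB97M-V/def2-TZVP on geometries from B3LYP-D3(BJ)/def2-SVP in the gas phase, with each barrier counted from the separated molecules, wherever nothing else is named. The blind forecast that the barriers would rise in the order the endo nitro-bearing carbon at carbon path, the exo nitro-bearing carbon at carbon path, the exo nitro-bearing carbon at oxygen path and the endo nitro-bearing carbon at oxygen path holds as far as the calculation tells them apart: in rising order of the barrier in electronic energy above the separated molecules at ωB97M-V/def2-TZVP//B3LYP-D3(BJ)/def2-SVP in the gas phase: the endo nitro-bearing carbon at carbon path, 5.9 kcal/mol; the exo nitro-bearing carbon at carbon path, 9.6 kcal/mol, and the exo nitro-bearing carbon at oxygen path, 9.7 kcal/mol, about the same; the endo nitro-bearing carbon at oxygen path, 10.8 kcal/mol.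

The endo nitro-bearing carbon at carbon path is favoured over the exo nitro-bearing carbon at carbon path, of the paths computed. For that pair of paths, the barrier in electronic energy above the separated molecules at ωB97M-V/def2-TZVP//B3LYP-D3(BJ)/def2-SVP in the gas phase of the endo nitro-bearing carbon at carbon path lies 3.7 kcal/mol below that of the exo nitro-bearing carbon at carbon path. Across the fork between the two pairings, the barrier in electronic energy above the separated molecules at ωB97M-V/def2-TZVP//B3LYP-D3(BJ)/def2-SVP in the gas phase of the endo nitro-bearing carbon at carbon path lies 3.8 kcal/mol below that of the exo nitro-bearing carbon at oxygen path. Within the two endo paths, the barrier in electronic energy above the separated molecules at ωB97M-V/def2-TZVP//B3LYP-D3(BJ)/def2-SVP in the gas phase of the endo nitro-bearing carbon at carbon path lies 4.9 kcal/mol below that of the endo nitro-bearing carbon at oxygen path.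

Now the saddle points themselves. The charges are IAO charges and the bond orders are of Wiberg's kind, in the IAO basis, at B3LYP-D3(BJ)/def2-SVP.

With C1-C6 and O9-C5 closing, the endo approach has 2.16 Å for C1-C6 and 1.95 Å for O9-C5 at the transition state of the endo nitro-bearing carbon at carbon path. The alkene carbons there carry a charge of -0.01 e on C5 and a charge of -0.16 e on C6. In addition, the transition state of the endo nitro-bearing carbon at carbon path is central.

The exo approach to these two bonds has 2.27 Å for C1-C6 and 1.93 Å for O9-C5 at the transition state of the exo nitro-bearing carbon at carbon path. Its alkene carbons carry a charge of -0.01 e on C5 and a charge of -0.18 e on C6. Here too, the transition state of the exo nitro-bearing carbon at carbon path is central.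

Turning to C1-C5 and O9-C6, the endo approach has 1.97 Å for C1-C5 and 2.29 Å for O9-C6 at the transition state of the endo nitro-bearing carbon at oxygen path. Its alkene carbons carry a charge of -0.12 e on C5 and a charge of -0.09 e on C6. At the transition state of the endo nitro-bearing carbon at oxygen path, O9-C6 is less advanced than C1-C5, and the transition state of the endo nitro-bearing carbon at oxygen path is early.

The exo approach to this pairing has 1.97 Å for C1-C5 and 2.30 Å for O9-C6 at the transition state of the exo nitro-bearing carbon at oxygen path. Its alkene carbons carry a charge of -0.12 e on C5 and a charge of -0.10 e on C6. At the transition state of the exo nitro-bearing carbon at oxygen path, C1-C5 is further along than O9-C6, and the transition state of the exo nitro-bearing carbon at oxygen path is early.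

For the ring products themselves, in rising order of the reaction energy in electronic energy between the separate, relaxed molecules of the two sides at ωB97M-V/def2-TZVP//B3LYP-D3(BJ)/def2-SVP in the gas phase: the endo nitro-bearing carbon at oxygen path, -37.6 kcal/mol, and the exo nitro-bearing carbon at oxygen path, -37.6 kcal/mol, and the endo nitro-bearing carbon at carbon path, -36.7 kcal/mol, and the exo nitro-bearing carbon at carbon path, -36.7 kcal/mol, about the same.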